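How high is the barrier of the step `C[CH:7]([OH:3])[N:9](N)[CH:4]=O>>C/[CH:7]=[N:9]/N.O=[CH:4][OH:3]`, and what does its transition state look like?

The forecaster pictured a concerted four-centre fragmentation of the reactant, with the hydroxyl oxygen O3 swinging onto the formyl carbon C4 and the formyl group passing from N9 to O3. As drawn, C7 carries a methyl group, the hydroxyl oxygen O3 and N9, and N9 also carries an amino group and the formyl carbon C4. The bond C4-O3 forms, N9-C4 and C7-O3 break, and C7-N9 rises to a double bond, so the reacting atoms O3, C7, N9 and C4 make up a ring of four atoms at the transition state.

The forecaster reasoned that the lone pair on N9 should feed the developing C7-N9 double bond as C7-O3 lengthens. It reasoned that the amino group on N9 should further ease the positive charge building there. The forecaster assumed that C4 would accept O3 readily. The forecaster argued that a four-membered arrangement with no proton relay should work against all this help. The forecaster concluded that the barrier should lie above that of a simple polar addition and below that of a thermal shift across a four-membered ring without heteroatom help. The forecaster expected C7-O3 to be strongly stretched at the transition state, since the lone pair on N9 would aid the departure of oxygen. The forecaster reasoned that the N9-C4 amide bond should resist stretching, being stronger and conjugated. The forecaster concluded that this balance should place the transition state centrally between reactant and products.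

Now to the height of the barrier. The level is ωB97M-V/def2-TZVP//B3LYP-D3(BJ)/def2-SVP in the gas phase and the energies are given in electronic energy, unless something else is named; a barrier is counted from the minimum at the reactant end of the path. The calculation gives a barrier of 56.8 kcal/mol in electronic energy above the minimum at the reactant end of the path at ωB97M-V/def2-TZVP//B3LYP-D3(BJ)/def2-SVP in the gas phase. The blind forecast of 36.0 kcal/mol for the barrier in electronic energy above the minimum at the reactant end of the path at ωB97M-V/def2-TZVP//B3LYP-D3(BJ)/def2-SVP in the gas phase lies 20.8 kcal/mol under the calculated value. The step as a whole comes with a -2.1 kcal/mol reaction energy in electronic energy between the minima at the two ends of the path at ωB97M-V/def2-TZVP//B3LYP-D3(BJ)/def2-SVP in the gas phase.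

The geometry comes next, beginning with the bond between N9 and the formyl carbon. The reactant has N9-C4 at 1.37 Å at the reactant end of the path, and the optimised transition state has N9-C4 at 1.64 Å at the transition state. The forecast of 1.65 Å for N9-C4 is 0.01 Å longer than the calculated value and counts as a hit. Turning to the other breaking bond, the reactant holds C7-O3 at 1.40 Å at the reactant end of the path, and the transition state holds C7-O3 at 1.97 Å at the transition state. For this bond, the forecast of 1.95 Å for C7-O3 is 0.02 Å shorter than the calculated value and counts as a hit. The new bond appears with C4-O3 at 1.67 Å and then C4-O3 at 1.31 Å at the product end of the path.

By bond order is meant the Wiberg bond order in the IAO basis, by charge the IAO charge, at B3LYP-D3(BJ)/def2-SVP. The motion across the saddle point is a single one, with a single imaginary frequency of 550i cm-1. C7-O3 makes up 51% of the stretching of the three forming and breaking bonds in the imaginary mode, C4-O3 makes up 34% of the stretching of the three forming and breaking bonds in the imaginary mode and N9-C4 makes up 15% of the stretching of the three forming and breaking bonds in the imaginary mode.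

Charges on the two oxygen-bound carbon and oxygen partners can be read at both places. The formyl carbon has a charge of 0.27 e on C4 at the reactant end of the path and a charge of 0.35 e on C4 at the transition state. The oxygen has a charge of -0.52 e on O3 at the reactant end of the path and a charge of -0.57 e on O3 at the transition state.

What remains is how far each bond has come. The transition state has C4-O3 with a bond order of 0.59 and C7-N9 with a bond order of 1.37. Between the two breaking bonds, the bond order of C7-O3 at the transition state, 0.37, is smaller than that of N9-C4, 0.68. In terms of progress, C4-O3 stands at 48% of its change in bond order at the transition state, N9-C4 stands at 44% of its change in bond order and C7-O3 stands at 63% of its change in bond order. C4-O3 and N9-C4 are about equally far along at the transition state. The three forming and breaking bonds have made 52% of their change in bond order on average at the transition state. Along the path the bonds change in one stage. On the look of the transition state, the blind forecast that the transition state would be central holds: this is a central transition state.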